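`C=[C:3]([N:7]=[C:1](C)C)[O:8]C`

Bonds to make and break. C1-O8 forms. C3-O8 breaks. That is the methoxy group leaving C3 and landing on C1, with N7 standing between the two carbons.

I start from `C=[C:3]([N:7]=[C:1](C)C)[O:8]C`. C3 carries a terminal methylene group, the methoxy oxygen O8 and N7. N7 is doubly bonded to C1, and C1 carries two methyl groups. I want to reach `C=[C:3]=[N:7][C:1](C)(C)[O:8]C`. There C1 holds both methyl groups, N7 and O8. C1-N7 drops to a single bond. C3-N7 rises to a double bond. C3 now sits between two double bonds.

Which atoms take part at the saddle point? C1, N7, C3 and O8. O8 is bound to C3 at the start and to C1 at the end, and N7 links C1 with C3 throughout. At the transition state the reacting atoms form a ring of four atoms.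

Now I need energies, and a convention for them. I fix it once: barriers are counted from the minimum at the reactant end of the path; unless something else is named they are given in electronic energy, in the gas phase, at B3LYP-D3(BJ)/def2-SVP.

All structures along this path were optimised at one level, and the other levels are single points on them. How high is the barrier at the level of the geometries? What do the other two levels make of it? What is the reaction energy at each of them? I take the plain version of the same functional next, then the other functional with its own basis set.

Barriers come before anything else. In the calculation, with the saddle point and the minima on both sides kept as optimised at B3LYP-D3(BJ)/def2-SVP, the barrier in electronic energy above the minimum at the reactant end of the path in the gas phase comes to 57.0 kcal/mol at B3LYP-D3(BJ)/def2-SVP, 58.2 kcal/mol at B3LYP/def2-SVP and 58.0 kcal/mol at M06-2X/def2-TZVP.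

Next the reaction energies, in the same order. The level of the geometries yields a reaction energy of 11.0 kcal/mol in electronic energy between the minima at the two ends of the path at B3LYP-D3(BJ)/def2-SVP in the gas phase. The next level has a reaction energy of 11.7 kcal/mol in electronic energy between the minima at the two ends of the path at B3LYP/def2-SVP//B3LYP-D3(BJ)/def2-SVP in the gas phase. The remaining level comes out with a reaction energy of 8.7 kcal/mol in electronic energy between the minima at the two ends of the path at M06-2X/def2-TZVP//B3LYP-D3(BJ)/def2-SVP in the gas phase.

Now the shifts against the level of the geometries. As computed, going from B3LYP-D3(BJ)/def2-SVP to B3LYP/def2-SVP//B3LYP-D3(BJ)/def2-SVP, in electronic energy in the gas phase, raises the barrier, counted from the minimum at the reactant end of the path, by 1.2 kcal/mol. For the other level, going from B3LYP-D3(BJ)/def2-SVP to M06-2X/def2-TZVP//B3LYP-D3(BJ)/def2-SVP, in electronic energy in the gas phase, moves the barrier, counted from the minimum at the reactant end of the path, by 1.0 kcal/mol, which counts as about the same.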